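`[N-:7]=[N+:9]=[O:6].COC(C[C:1]#[CH:4])OC`

The bonds to make are O6-C4 and N7-C1, and you read them off this reaction: `[N-:7]=[N+:9]=[O:6].COC(C[C:1]#[CH:4])OC>>COC(C[c:1]1[n:7][n:9][o:6][cH:4]1)OC`. The step drawn here, read from left to right, is a 1,3-dipolar cycloaddition of nitrous oxide to an alkyne. What has to be broken? As drawn, no pair of bonded atoms comes apart. Take the two molecules in turn. Nitrous oxide, `[N-:7]=[N+:9]=[O:6]`, is a chain of three atoms, N7, N9 and O6, with N9 in the middle: N7 carries the formal negative charge, N9 the formal positive charge, and double bonds join N9 to both ends. The alkyne, `[CH:4]#[C:1]CC(OC)OC`, has its triple bond between C4 and C1. C4 is the terminal carbon and bears one hydrogen; C1 bears a methylene group, and that methylene leads to a carbon with two methoxy groups and one hydrogen. Which end of the chain meets which alkyne carbon? O6 bonds to C4, the carbon with the hydrogen, and N7 bonds to C1, the carbon with the side chain. What is new in the product, `COC(C[c:1]1[cH:4][o:6][n:9][n:7]1)OC`? A five-membered ring of C1, C4, O6, N9 and N7, closed by the two new bonds, with no formal charges left; C4 now bears O6 and its hydrogen, and C1 bears N7 and the methylene group.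

Measured from the separated molecules, the two barriers share one level, B3LYP-D3(BJ)/def2-SVP, which also gave geometries and harmonic frequencies; each gas counts as ideal, 1 atm, 298.15 K; in this class two molecules meet at the saddle point. Three terms lead from the electronic barrier to the free energy of activation: zero-point energy, thermal enthalpy, and minus the temperature times the entropy, each as a change. This step shows 23.2 kcal/mol as electronic barrier and 34.0 kcal/mol in free energy, hence a correction of +10.8 kcal/mol. The entropy term alone comes to +10.8 kcal/mol: at the saddle point two molecules move as one unit, and free motion has turned into vibration. +11.0 kcal/mol is the median correction over 119 of the class's steps, and +10.5 kcal/mol to +12.3 kcal/mol holds four in five of them; the step told here lies inside that range. For a further step of the class: its electronic barrier plus 11.0 kcal/mol, margin 1.3 kcal/mol: enough in at least four of five counted steps. This step's own sum, 34.2 kcal/mol, misses the computed 34.0 kcal/mol by 0.2 kcal/mol: inside the margin.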